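On seeing `C[C:3](C)=[C:4](N)[C:6](=[O:8])[OH:7]` and `C[C:3](C)([OH:7])[C:4](N)=[C:6]=[O:8]` side by side, the forecaster pictured a hydroxyl group wandering as an intact unit across three carbons. The forecaster reasoned that such a migration would have to pass through a ring of four atoms. It reasoned that the passage should be electronically unfavourable and should therefore cost a great deal of energy. The forecaster thought (probably mistakenly, since a donor on the middle carbon of an allyl-type unit does little to stabilise positive charge at its ends) that the amino group on C4 would soften that cost by supporting positive character at C6. The forecaster held that the two methyl groups on C3 would do the same for positive character at that carbon. The forecaster assumed that the product should lie above the reactant in energy, and it concluded that the transition state would therefore be late. For the two partial carbon-oxygen bonds the forecaster expected lengths close to one another.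

What can be read off the structures before any number is asked for? The labelled reaction is `C[C:3](C)=[C:4](N)[C:6](=[O:8])[OH:7]>>C[C:3](C)([OH:7])[C:4](N)=[C:6]=[O:8]`. C3-O7 forms. C6-O7 breaks. The hydrogen stays on O7 throughout, and C3, C4, C6 and O7 make up the ring of four atoms at the transition state. C4-C3 drops to a single bond, and C6-C4 rises to a double bond.

The first thing that has to be known is where O7 stands at the saddle point. The calculation gives lengths of 1.94 Å for C3-O7 and 1.64 Å for C6-O7 at the transition state. What are the reference values for those two distances? The calculation puts C6-O7 at 1.35 Å at the reactant end of the path and C3-O7 at 1.43 Å at the product end of the path.

Distances alone do not say how far a bond has changed, and a measure of bonding is needed. Here bond orders are Wiberg bond orders in the IAO basis and charges are IAO charges, at B3LYP-D3(BJ)/def2-SVP. By that measure the calculation finds C3-O7 with a bond order of 0.43 at the transition state and C6-O7 with a bond order of 0.61. How far along does that place each of them? According to the calculation, C3-O7 has covered 45% of the way to its product bond order, and C6-O7 has covered 45% of the way to its product bond order. For the carbon frame the calculation shows C4-C3 with a bond order of 1.14 and C6-C4 with a bond order of 1.37.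

Does positive character appear at the two carbons that the forecaster named? For the tertiary carbon the calculation gives a charge of 0.00 e on C3 at the reactant end of the path and a charge of 0.26 e on C3 at the transition state. For the carboxyl carbon it gives a charge of 0.50 e on C6 at the reactant end of the path and a charge of 0.41 e on C6 at the transition state.

Now the question of height can be put, and a convention must come with it: the level is ωB97M-V/def2-TZVP//B3LYP-D3(BJ)/def2-SVP in the gas phase and the energies are given in electronic energy, unless something else is named; a barrier is counted from the minimum at the reactant end of the path. The calculation gives a 68.7 kcal/mol barrier in electronic energy above the minimum at the reactant end of the path at ωB97M-V/def2-TZVP//B3LYP-D3(BJ)/def2-SVP in the gas phase. How does the far end of the path compare with the start? The calculation gives a reaction energy of 30.0 kcal/mol in electronic energy between the minima at the two ends of the path at ωB97M-V/def2-TZVP//B3LYP-D3(BJ)/def2-SVP in the gas phase. Does the height depend on the functional chosen? The calculation answers that on this one geometry the barrier in electronic energy above the minimum at the reactant end of the path in the gas phase comes to 69.2 kcal/mol at B3LYP-D3(BJ)/def2-SVP, 72.6 kcal/mol at M06-2X/def2-TZVP and 68.7 kcal/mol at ωB97M-V/def2-TZVP.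

What became of the guesses, one at a time? On the height, the blind forecast of 52.0 kcal/mol for the barrier in electronic energy above the minimum at the reactant end of the path at ωB97M-V/def2-TZVP//B3LYP-D3(BJ)/def2-SVP in the gas phase came out 16.7 kcal/mol too low. On the place of the saddle point along the path, the blind forecast that the transition state would be late does not hold: the transition state is central. On the forming bond, the blind forecast of 1.95 Å for C3-O7 at the transition state came out 0.01 Å too long, which counts as a hit. On the breaking bond, the forecast of 1.90 Å for C6-O7 came out 0.26 Å too long.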